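What sits on and next to the reacting atoms of `CC(=O)[C:6]#[N+:3][O-:1].C/[CH:5]=[CH:4]/C>>CC(=O)[C:6]1=[N:3][O:1][C@H:4](C)[C@H:5]1C`?

The step drawn here, read from left to right, is a 1,3-dipolar cycloaddition of a nitrile oxide to an alkene.

On the left stands the nitrile oxide `CC(=O)[C:6]#[N+:3][O-:1]`. Its carbon C6 carries an acetyl group and is joined by a triple bond to N3, which bears a formal positive charge. N3 is joined by a single bond to O1, which bears a formal negative charge. The other molecule, `C/[CH:5]=[CH:4]/C`, is a trans alkene: C5 and C4 share a double bond, and each of them carries one methyl group and one hydrogen.

Which bonds change between these atoms? C6-C5 forms, linking the carbon that bears the acetyl group to one alkene carbon. O1-C4 forms, linking the oxygen to the other alkene carbon. C5-C4 drops to a single bond, and C6-N3 is drawn as a double bond on the right.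

What does the product hold as drawn? `CC(=O)[C:6]1=[N:3][O:1][C@H:4](C)[C@H:5]1C` contains a ring of five atoms: C6, N3, O1, C4 and C5. C4 and C5 are stereocentres in it, and no atom bears a formal charge.

Every barrier here is an electronic energy at B3LYP-D3(BJ)/def2-SVP; a solvent model enters by single points alone, on the geometries optimised in the gas phase; the zero of every barrier is the separated molecules. For this step a barrier of 5.3 kcal/mol in the gas phase stands beside one of 6.4 kcal/mol in a conductor-like polarizable continuum model of acetonitrile, and the shift is +1.1 kcal/mol. Among the steps counted for the class, 1,540 in all, the median of the shifts is +1.6 kcal/mol, and +0.8 kcal/mol to +3.0 kcal/mol is the span of eight in ten; this step is one of the counted; it lies within that span. Turning to a further step of this class, its barrier in the gas phase plus 1.6 kcal/mol stands for the one in the conductor-like model of acetonitrile; the margin that goes with the estimate is 1.4 kcal/mol, the farthest that the span runs from its median; no error of a continuum model is in that margin, only the spread of the shift; at 1.4 kcal/mol the margin is over half of the median's 1.6 kcal/mol: the rule says which way the barrier shifts rather than how far. This step's barrier by the rule is 5.3 kcal/mol plus 1.6 kcal/mol, which is 6.9 kcal/mol; the calculation in the conductor-like model of acetonitrile gives 6.4 kcal/mol, a distance of 0.5 kcal/mol, inside the margin; had nothing been added, 1.1 kcal/mol would lie between the two.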